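A: Here is the step as drawn: `[c:5]1([O-:9])ccccc(NC(C(OCC)=O)=O)c1=O.C[CH2:4][Br:3]>>O(C(=O)C(Nc1cccc[c:5]([O:9][CH2:4]C)c1=O)=O)CC.[Br-:3]`. The forecaster pictured O9 attacking C4 from the back, with bromide leaving from the opposite side.

B: And what class of step is that?

A: What happens here is a substitution of halide by an aryloxide.

B: How did the forecaster rate O9 as the attacking atom?

A: The forecaster judged it a weak nucleophile for an anion. It reasoned that the charge was shared between the two oxygens and across the seven-membered ring. It also thought that the side chain, with its ester and amide carbonyl groups, would withdraw further charge. The amide hydrogen could bind to the neighbouring ring carbonyl oxygen. The forecaster reasoned that this stabilisation would be partly given up as charge gathered on O9 and passed to the bromide.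

B: What did it make of the ethyl side?

A: The methyl group on C4 should hinder the attack somewhat more than in a methyl electrophile. The forecaster concluded that the barrier should exceed that of a simple phenoxide.

B: And the shape at the top?

A: A stabilised nucleophile and a good leaving group should give a somewhat late transition state. The forecaster expected substantial stretching of the carbon-bromine bond. It expected the O9-C4 distance to stay much longer than a normal ether bond.

B: What does the calculation give for the height?

A: The source of both geometries and energies is a neural network potential named OrbMol v2. Here, gas-phase free energy (1 atm, 298 K, low modes after Grimme) is meant, measured from the complex of the two partners, unless noted. The step faces a 22.4 kcal/mol barrier. The blind guess of 21.0 kcal/mol for the barrier proved 1.4 kcal/mol too low. The path started from one starting conformer.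

B: How far have the bonds changed at the transition state?

A: The charges and the Wiberg bond orders were taken from GFN2-xTB. The optimised saddle point carries a bond order of 0.33 for O9-C4 at the transition state, a bond order of 0.47 for C4-Br3 and a bond order of 1.40 for C5-O9.

B: Now the lengths, beginning with the bond to bromine.

A: The reactant side has C4-Br3 measuring 1.98 Å in the path's first minimum, and the saddle point shows a C4-Br3 distance of 2.53 Å in the transition state. The guess of 2.40 Å for C4-Br3 proved 0.13 Å too short.

B: And the new bond to oxygen?

A: The product has O9-C4 of length 1.44 Å at the path's end, and the computed saddle point has O9-C4 measuring 1.98 Å at the transition state. The guess of 1.97 Å for O9-C4 proved 0.01 Å too short. The potential imitates ωB97M-V/def2-TZVPD.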